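Note to self, for the day I reread this, the step in question: `CO[B-:3](OC)([c:4]1ccc([N+](=O)[O-])cc1)[N:6](C)[Cl:2]>>CO[B:3](OC)[N:6](C)[c:4]1ccc([N+](=O)[O-])cc1.[Cl-:2]`

On seeing these structures the forecaster thought of a single motion of C4 from B3 to N6 with chloride leaving N6 in the same event.

The step drawn here, read from left to right, is a shift of carbon from boron to nitrogen with loss of chloride.

The drawing gives this much. On the left, B3 carries the formal negative charge and four substituents: two methoxy groups, the ring through C4, and N6. N6 carries a methyl group and Cl2. The ring bears a nitro group para to C4. On the right, B3 keeps the two methoxy groups and N6, so it has three substituents. N6 now holds C4, and Cl2 has gone off as chloride. So C4-N6 forms, while C4-B3 and N6-Cl2 break, all in the same step.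

To the forecaster the ring mattered most. It reasoned that the nitro group would drain density from C4. The forecaster concluded that this ring should migrate sluggishly and that the barrier should suffer for it. The forecaster thought the two methoxy groups would help drive the step. Chloride was expected to be a good leaving group. The forecaster argued that the polar medium model should stabilise its separation. It expected N6-Cl2 to be stretched clearly beyond its normal value at the transition state. The forecaster pictured the new C4-N6 bond as already developed there. Bond making and bond breaking should both be substantial yet incomplete at that point. The forecaster concluded that the transition state would be central. The forecaster inferred a barrier height from these points. It guessed a distance for each of those two bonds in the same way.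

Now the calculation, distances before energies, one bond at a time. Take the bond between nitrogen and chlorine. The path opens with N6-Cl2 measuring 1.81 Å at the reactant end of the path. At the saddle point the optimised structure has N6-Cl2 measuring 2.38 Å at the transition state. The forecast of 2.25 Å for N6-Cl2 was 0.13 Å too short, which counts as a hit.

Next comes the bond that has to form. The computed saddle point has C4-N6 measuring 2.18 Å. On this distance, the forecast of 2.05 Å for C4-N6 was 0.13 Å too short, which counts as a hit. The new bond ends with C4-N6 measuring 1.37 Å at the product end of the path.

Then the bond between the ring and boron: the path opens with C4-B3 measuring 1.66 Å at the reactant end of the path and passes through C4-B3 measuring 1.78 Å at the transition state.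

How far has each bond come at that point? By bond order is meant the Wiberg bond order in the IAO basis, by charge the IAO charge, at B3LYP-D3(BJ)/ma-def2-SVP (with p functions on hydrogen). The saddle-point structure has C4-N6 with a bond order of 0.28 at the transition state, C4-B3 with a bond order of 0.58 and N6-Cl2 with a bond order of 0.39. The bond order of N6-Cl2 at the transition state, 0.39, is smaller than that of C4-B3, 0.58. Bond by bond, C4-N6 stands at 22% of its change in bond order at the transition state; C4-B3 stands at 30% of its change in bond order; N6-Cl2 stands at 58% of its change in bond order. On average the three forming and breaking bonds stand at 37% of their change in bond order. As to the look of the transition state, the blind forecast that the transition state would be central does not hold: the transition state is early. N6-Cl2 is further along than C4-N6 at the transition state, and N6-Cl2 is further along than C4-B3 at the transition state.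

Now the charges, atom by atom, over the same stretch of path. The leaving atom opens with Cl2 with a charge of -0.12 e at the reactant end of the path and arrives at Cl2 with a charge of -0.63 e at the transition state. Its neighbour opens with N6 with a charge of -0.36 e at the reactant end of the path and arrives at N6 with a charge of -0.23 e at the transition state. Boron shows B3 with a charge of 0.38 e at the reactant end of the path, then B3 with a charge of 0.41 e at the transition state. The migrating carbon shows C4 with a charge of -0.08 e at the reactant end of the path, then C4 with a charge of -0.03 e at the transition state.

What moves across the saddle? The structure has a single imaginary frequency of 397i cm-1. C4-N6 makes up 40% of the stretching of the three forming and breaking bonds in the imaginary mode; C4-B3 makes up 13% of the stretching of the three forming and breaking bonds in the imaginary mode; N6-Cl2 makes up 47% of the stretching of the three forming and breaking bonds in the imaginary mode.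

That leaves the height of the climb. What follows is electronic energy at ωB97M-V/def2-TZVP on geometries from B3LYP-D3(BJ)/ma-def2-SVP (with p functions on hydrogen) in a conductor-like polarizable continuum model of tetrahydrofuran, with each barrier counted from the reactant at its lowest located minimum, wherever nothing else is named; the geometries were optimised in that medium too. For the overall step the calculation has a -59.2 kcal/mol reaction energy at ωB97M-V/def2-TZVP//B3LYP-D3(BJ)/ma-def2-SVP (with p functions on hydrogen) in a conductor-like polarizable continuum model of tetrahydrofuran, in electronic energy, between the separate, relaxed molecules of the two sides.

What does the surrounding medium do to the barrier? Going from the gas phase to a conductor-like polarizable continuum model of tetrahydrofuran at B3LYP-D3(BJ)/ma-def2-SVP (with p functions on hydrogen), both on the geometries optimised in a conductor-like polarizable continuum model of tetrahydrofuran, in electronic energy, lowers the barrier, counted from the reactant at its lowest located minimum, by 5.2 kcal/mol. Going from the gas phase to a conductor-like polarizable continuum model of dichloromethane at B3LYP-D3(BJ)/ma-def2-SVP (with p functions on hydrogen), both on the geometries optimised in a conductor-like polarizable continuum model of tetrahydrofuran, in electronic energy, lowers the barrier, counted from the reactant at its lowest located minimum, by 5.4 kcal/mol. Going from the gas phase to a conductor-like polarizable continuum model of water at B3LYP-D3(BJ)/ma-def2-SVP (with p functions on hydrogen), both on the geometries optimised in a conductor-like polarizable continuum model of tetrahydrofuran, in electronic energy, lowers the barrier, counted from the reactant at its lowest located minimum, by 6.4 kcal/mol.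

And what does the choice of functional and basis do?

The barrier in electronic energy above the reactant at its lowest located minimum in a conductor-like polarizable continuum model of tetrahydrofuran, always with the saddle point and the minima on both sides as optimised at B3LYP-D3(BJ)/ma-def2-SVP (with p functions on hydrogen), comes to 14.3 kcal/mol at B3LYP-D3(BJ)/ma-def2-SVP (with p functions on hydrogen), 16.9 kcal/mol at B3LYP-D3(BJ)/def2-TZVP, 20.9 kcal/mol at PBE0-D3(BJ)/def2-TZVP, 22.9 kcal/mol at ωB97X-D/def2-TZVP and 24.3 kcal/mol at ωB97M-V/def2-TZVP. The blind forecast of 20.0 kcal/mol for the barrier in electronic energy above the reactant at its lowest located minimum at ωB97M-V/def2-TZVP//B3LYP-D3(BJ)/ma-def2-SVP (with p functions on hydrogen) in a conductor-like polarizable continuum model of tetrahydrofuran was 4.3 kcal/mol too low.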